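The forecaster thought of reactivity before anything else on seeing these two molecules. The step as drawn is `CC/[CH:6]=[N+:3](/C)[CH2-:4].C/[CH:2]=[CH:9]/C(F)(F)F>>CC[C@@H:6]1[N:3](C)[CH2:4][C@H:2](C)[C@H:9]1C(F)(F)F`. The step drawn here, read from left to right, is a 1,3-dipolar cycloaddition of an azomethine ylide to an alkene. Partner A is `[CH2-:4]/[N+:3](C)=[CH:6]\CC`, which bears N3, C4 and C6, and partner B is `C/[CH:2]=[CH:9]/C(F)(F)F`, which bears C2 and C9.

A sceptic asks what the drawing alone can settle. N3 carries a methyl group, C4 is a bare methylene end, and C6 carries an ethyl group. On the other molecule, C2 carries a methyl group and C9 the trifluoromethyl group. Two bonds form, C6-C9 and C4-C2, and they close a five-membered ring. C6-N3 and C9-C2 each drop to a single bond. That much is plain from the structures, but they hold no energy and no distance.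

The forecaster reasoned that partner A would be high in energy and very reactive. It reasoned that the trifluoromethyl group would drain electron density from the double bond and make C2 the more electrophilic carbon. The forecaster judged that C4 would be the more nucleophilic end of partner A. It concluded that C4 and C2 should pair up in the dominant interaction. The forecaster expected C6-C9 to be delayed and noticeably longer, since it would join two substituted carbons. From a reactive ylide and an activated alkene, the barrier above the complex should be low. The forecaster also expected an early transition state with both forming bonds still long.

What has to be known to test this? The height of the barrier comes before the rest. For all that comes next, unless something else is named, an energy here is an enthalpy at PBE0-D3(BJ)/def2-TZVP on geometries from B3LYP-D3(BJ)/def2-SVP in the gas phase and a barrier is counted from the complex of the two partners. The climb comes out as a barrier of 1.4 kcal/mol in enthalpy above the complex of the two partners at PBE0-D3(BJ)/def2-TZVP//B3LYP-D3(BJ)/def2-SVP in the gas phase. The blind forecast of 9.0 kcal/mol for the barrier in enthalpy above the complex of the two partners at PBE0-D3(BJ)/def2-TZVP//B3LYP-D3(BJ)/def2-SVP in the gas phase lies 7.6 kcal/mol over the calculated value.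

What separates the two ends of the path? Between them lies a -62.8 kcal/mol reaction energy in enthalpy between the minima at the two ends of the path at PBE0-D3(BJ)/def2-TZVP//B3LYP-D3(BJ)/def2-SVP in the gas phase.

A barrier is one number, so what stands behind it? One question is the price of reshaping the molecules. The electronic distortion energy of partner A at B3LYP-D3(BJ)/def2-SVP in the gas phase, 5.8 kcal/mol, and that of partner B, 5.9 kcal/mol, are about the same. Against that price stands an electronic interaction energy of -18.5 kcal/mol between the two distorted partners at the transition state at B3LYP-D3(BJ)/def2-SVP in the gas phase. Which pair of frontier orbitals lies closer? The gap from the HOMO of partner B to the LUMO of partner A at B3LYP-D3(BJ)/def2-SVP, 7.9 eV, is larger than the gap from the HOMO of partner A to the LUMO of partner B at B3LYP-D3(BJ)/def2-SVP, 3.5 eV.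

Next comes the geometry, where two distances were staked. The optimised structure has C6-C9 at 2.58 Å at the transition state. The forecast of 2.45 Å for C6-C9 is 0.13 Å shorter than the calculated value and counts as a hit. The other forming bond stands at C4-C2 at 2.51 Å. The forecast of 2.20 Å for C4-C2 is 0.31 Å shorter than the calculated value. Set side by side, C6-C9 at the transition state, 2.58 Å, is longer than C4-C2, 2.51 Å. The finished ring has C6-C9 at 1.57 Å at the product end of the path and C4-C2 at 1.54 Å.

Lengths alone leave open how far each bond has come, and a second measure is needed. Here bond orders are Wiberg bond orders in the IAO basis and charges are IAO charges, at B3LYP-D3(BJ)/def2-SVP. The saddle point has C6-C9 with a bond order of 0.18 at the transition state and C4-C2 with a bond order of 0.24. In the same structure stand C6-N3 with a bond order of 1.36, C9-C2 with a bond order of 1.64 and C4-N3 with a bond order of 1.32.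

Has charge moved between the molecules by then? Partner A has given up 0.19 e of charge at the transition state, and partner B has taken up 0.19 e of charge at the transition state.

How much of the journey has each forming bond made? C6-C9 has covered 16% of the way to its product bond order at the transition state, and C4-C2 has covered 21% of the way to its product bond order. C4-C2 and C6-C9 are about equally far along at the transition state. The two forming bonds have made 18% of their change in bond order on average at the transition state. The blind forecast that the transition state would be early holds: the transition state is early.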